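`Fc1c(F)c(F)c([N:3]=[N+:7]=[N-:4])c(F)c1F.C1CC1[C:9]#[CH:6]`

In the azide, N3 is bonded directly to a benzene ring that carries five fluorine atoms, and each of the two ring carbons beside the one bearing N3 holds a fluorine. N7 stands in the middle of the nitrogen chain and N4 at its free end; as drawn, N7 bears a positive formal charge and N4 a negative one. In the alkyne, C9 bears a cyclopropyl group and C6 bears a hydrogen. The reaction as drawn is `Fc1c(F)c(F)c([N:3]=[N+:7]=[N-:4])c(F)c1F.C1CC1[C:9]#[CH:6]>>Fc1c(F)c(F)c(-[n:3]2[n:7][n:4][cH:6][c:9]2C2CC2)c(F)c1F`. The step drawn here, read from left to right, is a 1,3-dipolar cycloaddition of an azide to an alkyne. Two bonds form, N3-C9 and N4-C6, and the atoms N3, N7, N4, C6 and C9 end up in one ring. The fluorinated ring stays on N3, the cyclopropyl group stays on C9, and the formal charges of the chain are gone in the product.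

How high is the barrier of this step? From which point on the path is it counted, and what becomes of the number when the energy method is exchanged on the same structures? An energy needs a convention, and here unless something else is named, an energy here is an electronic energy at ωB97M-V/def2-TZVP on geometries from B3LYP-D3(BJ)/def2-SVP in the gas phase and a barrier is counted from the separated molecules. On this convention the calculation assigns the step a 16.6 kcal/mol barrier in electronic energy above the separated molecules at ωB97M-V/def2-TZVP//B3LYP-D3(BJ)/def2-SVP in the gas phase.

The two partners also form a complex at the reactant end of the path, and this minimum is a starting point of its own. The same saddle point then carries a 24.1 kcal/mol barrier in electronic energy above the complex of the two partners at ωB97M-V/def2-TZVP//B3LYP-D3(BJ)/def2-SVP in the gas phase. How far apart do the two zeros lie at the level of the geometries? Counted from the complex of the two partners the barrier in electronic energy at B3LYP-D3(BJ)/def2-SVP in the gas phase is 9.8 kcal/mol higher than counted from the separated molecules. Keep basis-set superposition in mind: with a double-zeta basis, partners that sit close use each other's basis functions, so the complex and the saddle point both come out a few kcal/mol too low relative to the separated molecules.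

The next question concerns the method of the energy itself. Keeping the structures of the saddle point and of the minima on both sides as B3LYP-D3(BJ)/def2-SVP gave them, the barrier in electronic energy above the separated molecules in the gas phase is 10.4 kcal/mol at B3LYP-D3(BJ)/def2-SVP, 16.4 kcal/mol at M06-2X/6-311+G(d,p), 19.8 kcal/mol at M06-2X/def2-TZVP, 13.9 kcal/mol at PBE0-D3(BJ)/def2-TZVP and 16.6 kcal/mol at ωB97M-V/def2-TZVP. Taking the levels one at a time, from B3LYP-D3(BJ)/def2-SVP to M06-2X/6-311+G(d,p)//B3LYP-D3(BJ)/def2-SVP the barrier, counted from the separated molecules, rises by 6.0 kcal/mol; both barriers are in electronic energy in the gas phase. In the same way, from B3LYP-D3(BJ)/def2-SVP to M06-2X/def2-TZVP//B3LYP-D3(BJ)/def2-SVP the barrier, counted from the separated molecules, rises by 9.4 kcal/mol; both barriers are in electronic energy in the gas phase. Likewise, from B3LYP-D3(BJ)/def2-SVP to PBE0-D3(BJ)/def2-TZVP//B3LYP-D3(BJ)/def2-SVP the barrier, counted from the separated molecules, rises by 3.5 kcal/mol; both barriers are in electronic energy in the gas phase.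

The path ends at the closed ring of the product. The step has a -60.9 kcal/mol reaction energy in electronic energy between the minima at the two ends of the path at B3LYP-D3(BJ)/def2-SVP in the gas phase. The step has a -64.6 kcal/mol reaction energy in electronic energy between the minima at the two ends of the path at ωB97M-V/def2-TZVP//B3LYP-D3(BJ)/def2-SVP in the gas phase.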